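On the left of the reaction stand two neutral molecules, methanol and a ketone that carries a dimethyl acetal on its chain: `[CH3:7][OH:4].COC(C[C:8](C)=[O:2])OC>>[CH2:7]=[O:4].COC(C[C@@H:8](C)[OH:2])OC`. The step drawn here, read from left to right, is an uncatalysed transfer of two hydrogens from an alcohol to a carbonyl group. In methanol, `[CH3:7][OH:4]`, the reacting carbon C7 bears three hydrogens, one of them H7, and its only other neighbour is the reacting oxygen O4, which bears H4. In the ketone, `COC(C[C:8](C)=[O:2])OC`, the carbonyl carbon C8 is double-bonded to O2 and carries a methyl group on one side and a methylene group on the other. As drawn, neither C8 nor O2 bears a hydrogen. The methylene group links C8 to the acetal carbon, which bears one hydrogen and two methoxy groups. That acetal carbon stands one atom away from C8, and neither of its oxygens is among the named atoms. No ring appears on either side of the reaction as drawn. Two bonds break and two form. H7-C7 breaks and H7-C8 forms, which carries H7 from C7 to C8. O4-H4 breaks and H4-O2 forms, which carries H4 from O4 to O2. C7-O4 rises to a double bond, and C8-O2 drops to a single bond. The methyl group, the methylene group and the acetal are drawn unchanged on both sides. The products are formaldehyde, `[CH2:7]=[O:4]`, and a secondary alcohol, `COC(C[C@@H:8](C)[OH:2])OC`, whose C8 is now a stereocentre, drawn with one defined configuration. Gas phase, electronic energies, barriers from the separated molecules; the geometries come from B3LYP-D3(BJ)/def2-SVP. This step's barrier reads 21.5 kcal/mol at B3LYP-D3(BJ)/def2-SVP and 31.6 kcal/mol at ωB97M-V/def2-TZVP, a move by +10.1 kcal/mol. For that change the class's median is +9.0 kcal/mol over 51 steps computed alike; eight of ten lie between +8.6 kcal/mol and +10.0 kcal/mol; this step lies over the upper end of that span. For a next step of this class computed alike: add the class's median to the barrier at B3LYP-D3(BJ)/def2-SVP and allow for 1.0 kcal/mol: in eight of ten or more of these steps the sum lay that near the barrier at ωB97M-V/def2-TZVP. For this step the sum did not come within the allowance: 30.5 kcal/mol, 1.1 kcal/mol from its barrier at ωB97M-V/def2-TZVP; taken as it is, the barrier at B3LYP-D3(BJ)/def2-SVP misses that at ωB97M-V/def2-TZVP by 10.1 kcal/mol; this step is one of the 51 steps counted.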